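`COC(=O)[N:7]=[N+:2]=[N-:1].CC(C)[C:4]#[C:8]C`

N7-C4 and N1-C8 are the two bonds to be made in `COC(=O)[N:7]=[N+:2]=[N-:1].CC(C)[C:4]#[C:8]C>>COC(=O)[n:7]1[n:2][n:1][c:8](C)[c:4]1C(C)C`, and the drawing marks none as broken. N7 carries the methoxycarbonyl group, C4 the isopropyl group and C8 the methyl group, while C4-C8 is drawn as a triple bond on the left and stands inside the ring on the right. The product holds a five-membered ring.

As drawn, from left to right, this step is a 1,3-dipolar cycloaddition of an azide to an alkyne.

Both new bonds belong to one saddle point. Which number, then, is its barrier? How far does that number move with the kind of energy, and how far with the point from which the count begins?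

The bare electronic energy comes first. The setting, unless another is named: electronic energy, ωB97M-V/def2-TZVP//B3LYP-D3(BJ)/def2-SVP, the gas phase, with a barrier measured from the separated molecules. For this step the calculation finds a barrier of 20.2 kcal/mol at ωB97M-V/def2-TZVP//B3LYP-D3(BJ)/def2-SVP in the gas phase, in electronic energy, above the separated molecules.

What happens once the vibrations enter? Zero-point energy is the next term, and the computed value is a barrier of 20.8 kcal/mol at ωB97M-V/def2-TZVP//B3LYP-D3(BJ)/def2-SVP in the gas phase, in electronic energy with zero-point energy, above the separated molecules. Enthalpy comes next, with a barrier of 20.5 kcal/mol at ωB97M-V/def2-TZVP//B3LYP-D3(BJ)/def2-SVP in the gas phase, in enthalpy, above the separated molecules. Free energy is the next kind, and its harmonic form comes to a barrier of 33.7 kcal/mol at ωB97M-V/def2-TZVP//B3LYP-D3(BJ)/def2-SVP in the gas phase, in free energy (harmonic, 1 atm), above the separated molecules.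

The treatment of low modes after Grimme gives each vibration an entropy between that of a harmonic oscillator and that of a free rotor, nearer the rotor the softer the vibration, while zero-point energy and enthalpy stay harmonic. With that treatment the step has a barrier of 34.4 kcal/mol at ωB97M-V/def2-TZVP//B3LYP-D3(BJ)/def2-SVP in the gas phase, in free energy (low modes after Grimme, 1 atm), above the separated molecules.

What does the standard state do? The harmonic form at the molar standard state stands at a barrier of 31.8 kcal/mol at ωB97M-V/def2-TZVP//B3LYP-D3(BJ)/def2-SVP in the gas phase, in free energy (harmonic, 1 M), above the separated molecules. The low-mode form at the molar standard state stands at a barrier of 32.5 kcal/mol at ωB97M-V/def2-TZVP//B3LYP-D3(BJ)/def2-SVP in the gas phase, in free energy (low modes after Grimme, 1 M), above the separated molecules.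

The two partners can also be taken as the complex that they form, which gives the count a second zero. How far apart do the two zeros lie? Counted from the complex of the two partners the barrier in electronic energy at B3LYP-D3(BJ)/def2-SVP in the gas phase is 8.2 kcal/mol higher than counted from the separated molecules. The depth of the complex is no sharp number here: in a double-zeta basis close partners borrow each other's basis functions, and that lowers both the complex and the transition state by a few kcal/mol against the separated molecules.

What, then, does the complex give in the setting named at the start? Here the calculation has a barrier of 25.5 kcal/mol at ωB97M-V/def2-TZVP//B3LYP-D3(BJ)/def2-SVP in the gas phase, in electronic energy, above the complex of the two partners. Its free-energy counterpart with the low-mode treatment at the molar standard state is a barrier of 26.1 kcal/mol at ωB97M-V/def2-TZVP//B3LYP-D3(BJ)/def2-SVP in the gas phase, in free energy (low modes after Grimme, 1 M), above the complex of the two partners.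

Where does the step lead, once N7-C4 and N1-C8 have closed the ring?

The step has a -59.2 kcal/mol reaction energy at ωB97M-V/def2-TZVP//B3LYP-D3(BJ)/def2-SVP in the gas phase, in electronic energy, between the minima at the two ends of the path.

The path shows a -57.3 kcal/mol reaction energy at B3LYP-D3(BJ)/def2-SVP in the gas phase, in electronic energy, between the minima at the two ends of the path.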